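`F[C:9]F.CCC[C:8](C)=[CH2:6]>>CCC[C@@:8]1(C)[C:9](F)(F)[CH2:6]1`

`F[C:9]F.CCC(=O)[C:8](C)=[CH2:6]>>CCC(=O)[C@:8]1(C)[C:9](F)(F)[CH2:6]1`

The two reactions drawn here belong to one class: read from left to right, each is an addition of a singlet carbene to an alkene (cyclopropanation).

The single change between the two structures lies in the alkene: the propyl member carries a propyl group on C8, and the propanoyl member carries a propanoyl group on that same atom. The carbon joined to C8 is a methylene carbon in the propyl member and a carbonyl carbon in the propanoyl member, and the ethyl end of the group is the same in both. The partner in both reactions is difluorocarbene, whose carbon C9 bears two fluorine atoms. Each alkene has its double bond between C6, a methylene end, and C8, which also bears a methyl group. Two bonds form in both reactions, C9-C6 and C9-C8, and C6-C8 drops to a single bond; no bond breaks as drawn. The varied group therefore sits directly on C8, an atom that gains a bond, and its carbonyl oxygen in the propanoyl member is two bonds away from C8. Each product is a cyclopropane. In these products C9 is a ring carbon with both fluorines, and C8 is a ring carbon with four carbon neighbours, the varied group among them.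

The geometries come from B3LYP-D3(BJ)/def2-SVP for both levels; at 1.0 kcal/mol or less a gap counts as too close to call; all barriers here are electronic energies in the gas phase; both members' barriers are counted from the separated molecules.

At M06-2X/def2-TZVP the calculation gives 3.6 kcal/mol for the propyl member and 5.5 kcal/mol for the propanoyl member: the propyl member has the lower one, by 1.9 kcal/mol.

For the propyl member the barrier at ωB97M-V/def2-TZVP is 6.0 kcal/mol, for the propanoyl member it is 7.6 kcal/mol; the gap is 1.6 kcal/mol, and the lower barrier is the propyl member's.

Between M06-2X/def2-TZVP and ωB97M-V/def2-TZVP the two barriers move by +2.4 kcal/mol (the propyl member) and +2.1 kcal/mol (the propanoyl member); the propanoyl member's barrier less the propyl member's makes a gap of +1.9 kcal/mol before the change and of +1.6 kcal/mol after, a move of 0.3 kcal/mol.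

Over 104 counted pairs, made of 75 reactions of this class, the same change of level moves a barrier by 2.3 kcal/mol in the median and a pair's gap by 0.1 kcal/mol, sizes without sign; eight of ten gaps move by 0.2 kcal/mol or less; 74 of the pairs have a gap that is called at M06-2X/def2-TZVP: at ωB97M-V/def2-TZVP the order is kept in 69 of these, turned round in none and too close to call in 5; the count holds this pair too.

Turning to a further pair of the class, the gap at M06-2X/def2-TZVP carries over to ωB97M-V/def2-TZVP as it is, within 0.2 kcal/mol in eight cases of ten; a single barrier is another matter: its median move, 2.3 kcal/mol, is at least twice the gap's, 0.1 kcal/mol; these numbers leave aside how near either level comes to the truth.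

The gap of this pair moves by 0.3 kcal/mol, which lies beyond the 0.2 kcal/mol of eight in ten; the pair's order holds: the propyl member has the lower barrier at M06-2X/def2-TZVP and at ωB97M-V/def2-TZVP.

How often such an estimate holds was counted on some computed cases of the class; for further cases it may hold less often.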